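Which bonds change in `CCOC(=O)c1ccc(/[N:7]=[CH:2]/[C:5](C)=[N+:6]=[N-:1])cc1>>CCOC(=O)c1ccc(-[n:7]2[cH:2][c:5](C)[n:6][n:1]2)cc1`?

The bond to be made is N7-N1, and every pair of atoms bonded on the left stays bonded on the right. The step drawn here, read from left to right, is a ring closure of an alpha-diazoimine to a 1,2,3-triazole.

On the left side the molecule is an open chain attached to a benzene ring. That ring carries an ethyl ester group at one position and, para to it, N7. N7 is an imine nitrogen, joined to the ring carbon by a single bond and to C2 by a double bond. C2 bears one hydrogen and is joined to C5 by a single bond. C5 bears a methyl group and a double bond to N6. N6 carries a formal positive charge and is double-bonded to N1. N1, at the end of the chain, carries a formal negative charge and has N6 as its one neighbour. The chain runs N7, C2, C5, N6, N1, and its two end atoms are the pair that meet.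

On the right side the molecule has no formal charge on any atom, and those five atoms form a five-membered ring. N7 has three neighbours there: the benzene ring carbon, C2 and N1. N1 has two, N7 and N6, and bears no substituent. Written with localised double bonds, the ring shows the remaining changes: N7-C2 and C5-N6 each drop to a single bond, and C2-C5 rises to a double bond. N6-N1 is drawn double on both sides.

Both levels are run on one set of geometries, from B3LYP-D3(BJ)/def2-SVP; electronic energies in the gas phase are used throughout; each reaction energy is taken between the minima at the two ends of the path. This step's reaction energy is -19.3 kcal/mol at B3LYP/def2-SVP and -20.2 kcal/mol at B3LYP-D3(BJ)/def2-SVP: a shift of -0.9 kcal/mol. Over 38 counted steps of this class, the shift has a median of -0.9 kcal/mol, eight of ten from -1.2 kcal/mol to -0.9 kcal/mol; this step is among those counted and lies at the upper end of that span. Given a further step of the class, the class's rule gives that step's reaction energy at B3LYP-D3(BJ)/def2-SVP as the one at B3LYP/def2-SVP less 0.9 kcal/mol, give or take 0.3 kcal/mol, that span's farthest reach from its median; that margin is on the change of level alone. On this step -19.3 kcal/mol less 0.9 kcal/mol gives -20.2 kcal/mol, which is the value computed at B3LYP-D3(BJ)/def2-SVP to the tenth.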